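What happens at the reacting atoms of the step `O=[C:8]=[CH2:5].N#[C:4][C:7](=O)O>>N#[C:4][C:8](=O)[CH2:5][C:7](=O)O`, and what barrier does the calculation give for it? By its class are meant the steps of two public data sets, computed anew, that share its pattern of bonds formed, broken and changed in order between the same elements. Two bonds have to be made, C5-C7 and C8-C4, and one has to be broken, C7-C4; in the same step C5-C8 drops to a single bond. The partners are two neutral molecules. One is ketene, `[CH2:5]=[C:8]=O`, a chain of three heavy atoms: C5 is a methylene end, bearing two hydrogens and double-bonded to C8, and C8 bears no hydrogen and has a second double bond, to oxygen. The other, `N#[C:4][C:7](=O)O`, is a carboxylic acid. Its carboxyl carbon C7 carries a carbonyl oxygen, a hydroxyl group and a cyano group, and C4 is the carbon of that cyano group, triply bonded to nitrogen and singly bonded to C7. The bond that breaks is the one joining the two groups of the acid: the cyano group passes from C7 to C8, and C7 takes up C5. At the saddle point C4, C5, C7 and C8 form a ring of four atoms. No hydrogen changes place as drawn: both hydrogens stay on C5 and the hydroxyl group stays on C7. The triple bond to nitrogen and the double bond from C8 to oxygen also stay. In the product, `N#[C:4][C:8](=O)[CH2:5][C:7](=O)O`, C8 is a ketone carbon bearing the cyano group and C5, and C5 is a methylene group between C8 and the carboxyl carbon C7. On geometries from B3LYP-D3(BJ)/def2-SVP throughout: electronic energies in the gas phase, with barriers from the separated molecules. From M06-2X/def2-TZVP to ωB97M-V/def2-TZVP this step's barrier goes from 45.4 kcal/mol to 44.5 kcal/mol: by -0.9 kcal/mol. The class's own record, 189 steps computed alike: a median move of +0.1 kcal/mol, eight of ten from -1.0 kcal/mol to +1.5 kcal/mol: this step lies inside that span. Between M06-2X/def2-TZVP and ωB97M-V/def2-TZVP the class's median move is small, +0.1 kcal/mol: on a next step of this class computed alike it is the allowance that counts: 1.4 kcal/mol around the barrier at M06-2X/def2-TZVP with the median added, as in eight of ten or more of these steps. On this step itself 45.4 kcal/mol with the median added gives 45.5 kcal/mol, 1.0 kcal/mol from the 44.5 kcal/mol at ωB97M-V/def2-TZVP: within that allowance; taken as it is, the barrier at M06-2X/def2-TZVP misses that at ωB97M-V/def2-TZVP by 0.9 kcal/mol; this step is one of the 189 steps counted.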